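Which bonds change as the bromomethyl ketone takes up hydrogen from the ruthenium hydride complex in `COc1ccc(-n2cnc3cc([C:5](CBr)=[O:6])ccc32)cc1.[RuH:3]<-1<-2<-3<-4<-5<-6(<-[cH]7[cH]2[c]3(C(C)C)[cH]6[cH]4[c]75C)[N](S(c2ccc(C)cc2)(=O)=O)CC[NH2:4]1>>COc1ccc(-n2cnc3cc([C@H:5](CBr)[OH:6])ccc32)cc1.[Ru:3]<-1<-2<-3<-4<-56([N](S(=O)(c7ccc(cc7)C)=O)CC[NH:4]6)<-[cH]6[c]5([cH]1[cH]2[c]4([cH]36)C)C(C)C`? As the drawing has it, C5-H3 and O6-H4 form, and Ru3-H3 and N4-H4 break. The change drawn is a transfer of two hydrogens, one from ruthenium and one from nitrogen, to a carbonyl group. The ligands of Ru3 at the start include cymene and a tosylated ethylenediamine. Look at the metal first: H3 sits directly on Ru3, and H4 sits on N4, which is itself bonded to Ru3. Now look at the partner: C5 is the carbonyl carbon, bonded to O6, to a bromomethyl group and to a benzimidazole ring that carries a methoxyphenyl group. The source of energies and geometries is OrbMol v2, which is a neural network potential. In the arrangement computed, the aromatic ring on C5 points away from the ring ligand of Ru3. At the start and at the end the two molecules lie together as one complex.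

The forecaster was given the drawing, the kind of step, the method and a note on the starting form, but no number. The forecaster reasoned that the hydridic H3 and the acidic H4 acted in a single concerted but uneven motion through a ring-shaped arrangement, with the hydride leading. It expected O6 to be held to H4 by a hydrogen bond before the step, which pre-organised the carbonyl and lowered the cost of reaching the saddle point. It judged that the bromomethyl group made C5 more electrophilic and that the fused aromatic ring donated only weakly, which pointed to an early, low saddle point. It reasoned that the tosyl group made the hydride a little less reactive and that losing the attractive contact between the aromatic ring and the cymene added a little to the barrier. It expected the favourable new bonds to be offset by an unsaturated metal product, with the alcohol still hydrogen-bonded to the amido nitrogen, and it judged the step slightly uphill. It also expected Ru3-H3 to be only modestly stretched and C5-H3 to be still long at the transition state.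

Now to the calculation itself, starting with its energies. OrbMol v2 approximates ωB97M-V/def2-TZVPD, and a small network trained at that level on similar steps corrected its electronic energies. Zero-point energy is not part of the electronic energies, while a hydrogen moves in this step. Numbers mean gas-phase electronic energy, measured from the starting form. The step has a 14.8 kcal/mol barrier and a barrier of 9.6 kcal/mol for the way back. The barrier is counted from a single arrangement and conformer of the partners, and a lower one is not ruled out. For the barrier the forecast was 7.0 kcal/mol, 7.8 kcal/mol too low. Counted from the start, the final form is 5.2 kcal/mol higher. On end minus start the forecaster offered 1.0 kcal/mol, which is 4.2 kcal/mol too low.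

What does the saddle point look like? At the saddle point the hydride lies nearer to carbon than to the metal but still bridges both, and the proton is on the move. Take the hydride first. C5-H3 comes to 1.19 Å in the transition structure. The forecast of 1.62 Å for C5-H3 at the transition state was 0.43 Å too long. Ru3-H3 reads 2.02 Å at the saddle point. For Ru3-H3 at the saddle the guess was 1.72 Å, 0.30 Å too short. Then take the proton. O6-H4 is 1.40 Å at the saddle point. N4-H4 comes to 1.13 Å at the transition state. The atoms holding these hydrogens complete the picture. Ru3-N4 is 2.09 Å in the transition state, and at the saddle point O6-C5 comes to 1.32 Å. At the saddle point the angle Ru3-H3-C5 comes to 153°, and the angle N4-H4-O6 is 166° at the saddle. No bond lengths are given for the start and the end, as too few were checked. A last point concerns the route itself. A stop on the way, at an ion pair in which only the hydride has moved, is not ruled out by this method, and it would mean a second saddle point.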